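In `C=[C:8]([C:5]#N)[C:6](=O)[N:2](C)C>>C[N:2](C)[C:5]#N.C=[C:8]=[C:6]=O` N2-C5 forms, C8-C5 breaks and N2-C6 breaks. The bonds that change in this step: a carbon-nitrogen bond forms, a carbon-carbon bond breaks, a carbon-nitrogen bond breaks and a carbon-carbon single bond becomes a double bond; the members of its class, steps that start from one molecule, drawn from two public data sets and recomputed here, share this pattern. The sorting looks at the changing bonds and at which of them share an atom, at nothing beyond in the molecule; the members hold up to 10 non-hydrogen atoms.

The starting material, `C=[C:8]([C:5]#N)[C:6](=O)[N:2](C)C`, is a single open-chain molecule. Its central carbon, C8, carries three groups: a methylene end through a double bond, the cyano group through C5, and the amide carbonyl carbon C6. C6 bears the carbonyl oxygen and N2, and N2 bears two methyl groups, which makes this a dimethylamide. The nitrogen of the cyano group is joined to C5 by a triple bond. In this step the dimethylamino nitrogen passes from the carbonyl carbon to the cyano carbon. At the saddle point the reacting atoms N2, C5, C8 and C6 form a ring of four atoms. Two molecules come out of the one. In `C[N:2](C)[C:5]#N`, C5 bears N2 in place of C8. In `C=[C:8]=[C:6]=O`, the new feature is an unbroken chain of double bonds running from the methylene carbon through C8 and C6 to the oxygen. C6-C8 rises to a double bond, and C8 and C6 now carry no substituent beyond that chain.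

Barriers from the minimum at the reactant end of the path, in electronic energy, in the gas phase, on geometries optimised at B3LYP-D3(BJ)/def2-SVP. This step's barrier is 88.9 kcal/mol at M06-2X/def2-TZVP and 89.1 kcal/mol at ωB97M-V/def2-TZVP: it moves by +0.2 kcal/mol. The 419 steps of its class computed alike show +0.1 kcal/mol in the median for that change, eight of ten between -1.2 kcal/mol and +1.2 kcal/mol: this step lies inside that span. In the median the class hardly moves, by +0.1 kcal/mol: what matters is the allowance; for a next step of this class computed alike, add the class's median to its barrier at M06-2X/def2-TZVP and allow 1.3 kcal/mol either way for the barrier at ωB97M-V/def2-TZVP: eight of ten or more of the counted steps lay inside. With nothing added this step's barriers at M06-2X/def2-TZVP and at ωB97M-V/def2-TZVP lie 0.2 kcal/mol apart; the sum with the median, 89.0 kcal/mol, is 0.1 kcal/mol off, within the allowance. This step is one of the 419 steps counted.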